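Take the reactant end of the path, where no bond has started to change. The step as drawn is `CC(=O)OC[C:9]1=[C:1](C)[O:10][C:5](=[O:2])[C:7]1=[O:8]>>CC(=O)OC[C:9]([C:1](C)=[O:10])=[C:7]=[O:8].[C-:5]#[O+:2]`.

The step drawn here, read from left to right, is a loss of carbon monoxide from a furan-2,3-dione to an alpha-oxoketene.

What is the molecule at this end? It is `CC(=O)OC[C:9]1=[C:1](C)[O:10][C:5](=[O:2])[C:7]1=[O:8]`, with one five-membered ring made of four carbon atoms and one oxygen atom. Walking round the ring gives C9, C1, O10, C5, C7 and back to C9. C9 and C1 share the ring's carbon-carbon double bond. O10 is the ring oxygen, bonded to C1 on one side and to C5 on the other. C5 carries the carbonyl oxygen O2, C7 carries the carbonyl oxygen O8, and these two carbonyl carbons are neighbours, joined by the single bond C5-C7.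

What sits on the reacting atoms beyond the ring itself? C1 bears a methyl group. C9 bears an acetoxymethyl group, a methylene carbon joined through an oxygen atom to an acetyl group. C5 and C7 bear no substituent besides their carbonyl oxygens, and no ring atom bears a hydrogen.

Which bonds break? There are two, O10-C5 and C5-C7. Both are bonds of C5, and with them gone C5 is held by O2 alone. As drawn, no new bond forms between atoms that were apart.

What becomes of the atoms at these two breaks? C5 departs with O2 as `[C-:5]#[O+:2]`, and C5-O2 rises to a triple bond. On the oxygen side, O10-C1 rises to a double bond: O10 is now the oxygen of a ketone carbonyl on C1, which keeps its methyl group. C9-C1 drops to a single bond. On the carbon side, C7-C9 rises to a double bond, and O8 stays on C7.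

What stands at the product end? The ring is gone, and the open chain `CC(=O)OC[C:9](=[C:7]=[O:8])[C:1](C)=[O:10]` lies beside the carbon monoxide. C9 is bonded to the ketone carbon C1, to the methylene carbon of the acetoxymethyl group, and doubly to C7, which is doubly bonded to O8. The acetoxymethyl group passes through the step unchanged as drawn.

At B3LYP-D3(BJ)/def2-SVP in the gas phase: electronic energies, counted from the minimum at the reactant end of the path; a bond's progress is the share made of its change in Wiberg bond order between the path's two ends. This step's barrier is 31.2 kcal/mol and its reaction energy +20.9 kcal/mol. The saddle point in numbers: O10-C5 2.13 Å (bond order 0.21) and C5-C7 2.17 Å (bond order 0.29).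

At the saddle point the two breaking bonds have come 72% of their way on the mean; its class, 158 steps computed alike, has a median of 69%, with eight of ten from 65% to 74%: this step lies inside that span. Halved at the median of their reaction energies, +18.8 kcal/mol, these steps show a median of 67% at the saddle points of the less uphill half and of 72% in the other half: in this class the bonds have come less far at the saddle points of the less uphill steps; this step is of the more uphill half. Its class beside two others computed alike, in the order of their median reaction energies; each gives that median and the median of how far the bonds have come at the saddle points: a loss of carbon dioxide from a dioxazolone to an isocyanate (the Lossen type), 65 steps: -46.0 kcal/mol, 45%; a six-electron ring closure of a dienylketene to a cyclohexa-2,4-dienone, 94 steps: -28.2 kcal/mol, 28%; this step's class, 158 steps: +18.8 kcal/mol, 69%. Of every 100 steps of this step's class 78 have the bond in O10-C5's place further along at the saddle point, 0 the one in C5-C7's place, and in 22 the two are level or no call can be made; for this step no call can be made. A next step of this step's class has 5 points to allow for around the class's median: eight of ten or more of its steps keep within that; less far the less uphill that next step is.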